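`C=C1CC[C:1](=[O:5])[C@@]2(C)CC[C@H](C(C)(C)O)C[C@H]12.[IrH+:6]1<-2<-3<-4<-5(<-[NH:4](CC[O:7]1)C)<-[c]1(C)[c]2([c]5(C)[c]3([c-]14C)C)C`

Ir6 keeps its ring with five methyl groups on both sides of the step, N4 and O7 stay on it through their two-carbon bridge, and the two fused six-membered rings keep their methylene group and their remote hydroxyl group. Your question was one line: how high is the barrier between the two sides? Here is the step: `C=C1CC[C:1](=[O:5])[C@@]2(C)CC[C@H](C(C)(C)O)C[C@H]12.[IrH+:6]1<-2<-3<-4<-5(<-[NH:4](CC[O:7]1)C)<-[c]1(C)[c]2([c]5(C)[c]3([c-]14C)C)C>>C=C1CC[C@@H:1]([OH:5])[C@@]2(C)CC[C@H](C(C)(C)O)C[C@H]12.[Ir+:6]1<-2<-3<-4<-5(<-[c]6(C)[c]2([c]3([c-]5(C)[c]64C)C)C)[N:4](CC[O:7]1)C`. What happens here is the reduction of a carbonyl group by an iridium hydride and the amine bound beside it. In the starting complex Ir6 bears pentamethylcyclopentadienyl and an amino alkoxide, with H6 on the metal as well. Both geometries and energies were produced by a neural network potential named OrbMol v2. The whole is neutral, as the charges drawn on the metal and on its ring cancel, and the two drawn molecules lie together as a single complex at the start and at the end. This is a single step of the cycle, from a complex treated as already formed. As the drawing has it, C1-H6 and O5-H4 form, and Ir6-H6 and N4-H4 break.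

The forecaster was given the drawing, the kind of step, the method and a note on the starting form, but no number. The forecaster read N4 and O7 as a five-membered chelate under an electron-rich ring, and with no electron-withdrawing group on nitrogen it took H6 for a strong hydride and N4-H4 for only a modest acid. It pictured a concerted but asynchronous outer-sphere step, with H6 reaching C1 first while H4 lagged and mainly polarised the carbonyl, and with the nitrogen and the alkoxide donating into the emptying metal centre as the proton left. The forecaster judged the ketone the main penalty, for C1 was an unactivated dialkyl carbonyl beside a quaternary ring carbon with an axial methyl group, and H6 had to approach across a crowded face. The forecaster also supposed that the starting complex already held a hydrogen bond from N4-H4 to O5, that part of this stabilisation had to be given up, and that nothing around the complex eased the separation of charge. A strong hydride pointed to a fairly early saddle point, with H6 still far from C1 and its bond to Ir6 only partly stretched, while the remote hydroxyl seemed to matter little.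

Start with the two hydrogens that travel. Ir6-H6 runs from 1.60 Å in the starting form to 1.91 Å at the top of the barrier, and in the starting form N4-H4 is 1.02 Å, at the top of the barrier 1.18 Å. C1-H6 is 1.22 Å at the top of the barrier and 1.10 Å in the final form, and in the final form O5-H4 stands at 0.98 Å. O5-C1 runs from 1.22 Å through 1.33 Å at the top of the barrier to 1.42 Å, and the angle Ir6-H6-C1 is 148° at the top of the barrier. Turning to the chelate, at the top of the barrier Ir6-N4 reads 2.09 Å; it is 2.16 Å in the starting form and 1.96 Å in the final form, and Ir6-O7 is 2.05 Å in the starting form, 2.02 Å at the top of the barrier and 1.96 Å in the final form. At the transition state the hydride lies nearer to carbon than to the metal but still bridges both, and the proton is on the move, and no length is given for O5-H4 in the transition state, where the method is less certain. Now the verdicts on the geometry: the guess for C1-H6 in the transition structure, 1.58 Å, lay 0.36 Å too long, and the guess for Ir6-H6 in the transition state, 1.74 Å, came out 0.17 Å too short.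

Now the energy, which is what you asked about. OrbMol v2 aims to copy ωB97M-V/def2-TZVPD; a small network taught at this level on similar steps corrected its electronic energies. Zero-point energy is not part of the electronic energies, and a hydrogen moves in this step. Gas-phase electronic energy is meant, measured from the first minimum. The step passes through a saddle point 16.2 kcal/mol above the start. Only one starting conformer and arrangement of the partners was followed. For the barrier the guess stood at 13.0 kcal/mol, 3.2 kcal/mol too low. End minus start is 0.4 kcal/mol, too little to call one the lower.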